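`CC[C:5](=[O:3])[CH2:9][B:2](OC)OC`

Bonds between the labelled atoms B2, O3, C5 and C9 have to be made and broken in `CC[C:5](=[O:3])[CH2:9][B:2](OC)OC>>CC[C:5]([O:3][B:2](OC)OC)=[CH2:9]`. The step drawn here, read from left to right, is a 1,3-shift of boron from carbon to oxygen in an alpha-boryl ketone.

What is the starting molecule? It is a neutral ketone whose carbonyl carbon, C5, holds O3 by a double bond. C5 carries two further groups: an ethyl group, untouched in the reaction as drawn, and the methylene carbon C9. C9 bears two hydrogens and is bonded to boron. No atom of the molecule carries a formal charge.

What does boron carry? In the reactant B2 has three neighbours: C9 and the oxygen atoms of two methoxy groups. The two methoxy groups stand unchanged on both sides of the arrow. O3 has a single neighbour, C5.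

Which bonds change at boron? B2-O3 forms, between the boron atom and the carbonyl oxygen. B2-C9 breaks. Boron keeps its count of three neighbours, with O3 in the place of C9.

Which bonds change in the carbon skeleton? C9-C5 rises to a double bond. C5-O3 drops to a single bond. The atoms C5 and C9 stay bonded to one another, and so do C5 and O3: these two links change in order alone.

What is new in the product? Three oxygen atoms now surround B2: O3 and the two methoxy oxygens. O3 joins B2 to C5, and C9 is a terminal methylene carbon, double-bonded to C5, which bears the ethyl group.

Both barriers count from the reactant at its lowest located minimum, at B3LYP-D3(BJ)/def2-SVP in the gas phase, with geometries and harmonic frequencies of that level; in this class one molecule passes through the saddle point. The energy that vibrations keep at absolute zero, the zero-point energy, differs between starting point and saddle point: that difference is added. In electronic energy 30.1 kcal/mol, with zero-point energy 28.2 kcal/mol: this reaction's correction comes to -1.9 kcal/mol. 59 reactions counted for the class: a median correction of -0.8 kcal/mol, four in five between -2.0 kcal/mol and -0.1 kcal/mol. For a further reaction of the class: its electronic barrier less 0.8 kcal/mol, margin 1.2 kcal/mol: enough in at least four of five counted reactions. 30.1 kcal/mol less 0.8 kcal/mol leaves 29.3 kcal/mol; computed: 28.2 kcal/mol; the gap, 1.1 kcal/mol, lies inside the margin.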